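Problem. The tetrasubstituted alkene `C/C(=C(\N)C#N)N(C)N` falls apart into two molecules: `C/[C:1](=[C:9](\N)[C:7]#N)[N:4](C)N>>C[N:4](N)[C:7]#N.C[C:1]#[C:9]N`. How high is the barrier above the reactant, and how long are N4-C7, C9-C7 and N4-C1 at the transition state? The RGD1 data set gives the saddle point and the energies: electronic energies at B3LYP-D3/TZVP in the gas phase, each side as the set optimised it, each molecule on its own. Ours, on the set's geometries, are the bond orders (Wiberg, IAO basis) and the IAO charges, at B3LYP-D3(BJ)/def2-SVP. The set assigned the saddle point to this reaction with a trained classifier, and it reports no path followed from it at a DFT level.

Solution. Begin with the drawn structures. In the reactant C1 and C9 share a double bond. C1 carries a methyl group and N4, and N4 carries a methyl group and an amino group. C9 carries an amino group and the cyano carbon C7. In the products C7 sits on N4, and C1 and C9 are left as an alkyne. So N4-C7 forms, while C9-C7 breaks and N4-C1 breaks. The reacting atoms C1, C9, C7 and N4 form a ring of four atoms at the transition state.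

What height would one give such a step from the structures alone? The forecaster reasoned that four-centre eliminations of this kind should have very high barriers. It thought that the lone pair on N4 could attack the cyano carbon and that this help should bring the barrier down somewhat. The forecaster judged that the amino group on C9 could stabilise charge that builds up. For the geometry, the forecaster expected N4-C1 to be heavily stretched. It pictured C7 as bridging C9 and N4, so that N4-C7 would be only partially formed.

Now the energies. For the climb the calculation gives a barrier of 78.4 kcal/mol above the reactant. On that height, the blind forecast of 88.0 kcal/mol for the barrier lies 9.6 kcal/mol over the calculated value. The two products come with a reaction energy that comes to 44.3 kcal/mol. For the way back this leaves a reverse barrier above the separate products that comes to 34.1 kcal/mol.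

Next the three distances in the ring. The optimised saddle point has 1.49 Å for N4-C7 and 1.65 Å for C9-C7 and 2.29 Å for N4-C1 at the transition state. Concerning the new bond to the cyano carbon, the forecast of 1.75 Å for N4-C7 is 0.26 Å longer than the calculated value. The forecast of 2.20 Å for N4-C1 is 0.09 Å shorter than the calculated value and counts as a hit.

How far has each bond changed in this one picture? By bond order, N4-C7 stands at 73% of its change in bond order, and N4-C1 stands at 76% of its change in bond order. For the third bond, C9-C7 stands at 38% of its change in bond order.

Answer: a barrier of 78.4 kcal/mol above the reactant at B3LYP-D3/TZVP; N4-C7 at 1.49 Å and C9-C7 at 1.65 Å and N4-C1 at 2.29 Å at the transition state.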